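In `[CH2:7]=[C:9](C)C=O` and `[CH2:7]=[C:9](C)S(C)(=O)=O` the carbon C9 carries a methyl group and one other group, formyl in the one alkene and methylsulfonyl in the other, while C7 at the opposite end of the double bond is a bare methylene end. Both alkenes meet the same azide, `C[N:4]=[N+:2]=[N-:1]`, whose N4 bears a methyl group and whose N1 is the terminal nitrogen. The formyl reaction as drawn is `C[N:4]=[N+:2]=[N-:1].C[C:9](C=O)=[CH2:7]>>C[N:4]1[N:2]=[N:1][C@:9](C)(C=O)[CH2:7]1`. N4-C7 forms and N1-C9 forms, so a five-membered ring closes, and the C7-C9 and N2-N4 double bonds drop to single bonds. The group that varies therefore stands on an atom that gains a bond, and C7 is its neighbour.

The forecaster reasoned that the barrier would depend mainly on how low the empty orbital of the alkene lay. The forecaster argued that the formyl group would pull electron density directly out of the double bond and lower that orbital strongly. The forecaster judged that the methylsulfonyl group would withdraw mainly through sigma bonds and activate its alkene to a lesser degree. The tetrahedral sulfonyl group was also expected to burden C9 while this carbon bonded to N1. The forecaster concluded that the formyl member would have the lower barrier and put a figure on the gap.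

Here the level is ωB97M-V/def2-TZVP//B3LYP-D3(BJ)/def2-SVP in the gas phase, energies are told in electronic energy and a barrier is measured from the separated molecules, save where something else is named. The blind forecast that the formyl member would have the lower barrier does not hold: the barrier in electronic energy above the separated molecules at ωB97M-V/def2-TZVP//B3LYP-D3(BJ)/def2-SVP in the gas phase for the formyl member, 18.2 kcal/mol, is higher than that for the methylsulfonyl member, 16.2 kcal/mol. On the size of the gap, the blind forecast of 1.5 kcal/mol for the gap by which the formyl member would lie below the other, both barriers taken in electronic energy above the separated molecules at ωB97M-V/def2-TZVP//B3LYP-D3(BJ)/def2-SVP in the gas phase, came out 3.5 kcal/mol too large. Across the change on C9, the barrier in electronic energy above the separated molecules at ωB97M-V/def2-TZVP//B3LYP-D3(BJ)/def2-SVP in the gas phase of the methylsulfonyl member lies 2.0 kcal/mol below that of the formyl member.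

In each transition state the reacting atoms form a ring of five atoms, and in the formyl member the carbonyl group on C9 is s-cis. The group stands on C9. The forming bonds to ask about are N1-C9 at that carbon and then N4-C7 at the other end. By bond order is meant the Wiberg bond order in the IAO basis, by charge the IAO charge, at B3LYP-D3(BJ)/def2-SVP. For these two bonds and for N4, the two members are about the same in the share of its change in bond order that N4-C7 has made, the share of its change in bond order that N1-C9 has made and the charge on N4, all at the transition state. Along the path, the transition state is early in both members.

The charges on the other reacting atoms come next. At C9, the atom that bears the varied group, the charge on C9 at the transition state of the formyl member, -0.07 e, is more positive than that at the transition state of the methylsulfonyl member, -0.22 e. At N1, the atom bonding to C9, the charge on N1 at the transition state of the formyl member, -0.15 e, is more positive than that at the transition state of the methylsulfonyl member, -0.18 e. At C7, the charge on C7 at the transition state of the methylsulfonyl member, -0.24 e, is more negative than that at the transition state of the formyl member, -0.21 e.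

The step ends in `CN1C[C@@](C)(C=O)N=N1` and `CN1C[C@](C)(S(C)(=O)=O)N=N1`, and the reaction energy in electronic energy between the separate, relaxed molecules of the two sides at ωB97M-V/def2-TZVP//B3LYP-D3(BJ)/def2-SVP in the gas phase for the methylsulfonyl member, -33.2 kcal/mol, is lower than that for the formyl member, -27.7 kcal/mol. At the level of the geometries, the barrier in electronic energy above the separated molecules at B3LYP-D3(BJ)/def2-SVP in the gas phase for the formyl member, 12.2 kcal/mol, is higher than that for the methylsulfonyl member, 9.8 kcal/mol.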